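`C1CC1[N+:4](=[CH2:3])[O-:1].Cl[C:6]#[CH:7]`

The ring of five reacting atoms, O1, N4, C3, C6 and C7, is the place to start, and it stands in this reaction: `C1CC1[N+:4](=[CH2:3])[O-:1].Cl[C:6]#[CH:7]>>Cl[C:6]1=[CH:7][O:1][N:4](C2CC2)[CH2:3]1`. The step drawn here, read from left to right, is a 1,3-dipolar cycloaddition of a nitrone to an alkyne.

Read the left side atom by atom. N4 carries the formal positive charge, a cyclopropyl group, a double bond to C3 and a single bond to O1, and O1 carries the formal negative charge. C3 is a methylene end. In the second molecule, C6 bears the chlorine, C7 bears the hydrogen, and a triple bond joins the two. Two bonds form: C3-C6 and O1-C7. Each joins an end of one molecule to an end of the other, so the five atoms close into a ring. On the right side, N4 and O1 stand uncharged, C3-N4 drops to a single bond, and C6-C7 is drawn as a double bond, with the chlorine on C6 and the hydrogen on C7. The cyclopropyl group stays on N4 and takes part in none of the drawn changes.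

Numbers now enter the account of the ring closure. Charges are IAO charges and bond orders are Wiberg bond orders in the IAO basis. Energies are given in electronic energy at B3LYP-D3(BJ)/def2-SVP in the gas phase and a barrier is counted from the complex of the two partners, unless something else is named.

The path can now be followed from the reactant end, with the two forming bonds in view. Where does the transition state lie? The transition state comes at 35% of the stretch of the path in which the bonds change. The atoms to watch at this point are C3 and C6 on one side and O1 and C7 on the other: once 35% of the stretch of the path in which the bonds change lies behind, the electronic energy at B3LYP-D3(BJ)/def2-SVP in the gas phase has come to 16.7 kcal/mol above the complex of the two partners; C3-C6 measures 2.15 Å (bond order 0.35), O1-C7 measures 2.19 Å (0.29).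

How high is the barrier that the ring closure has to pass? The calculation gives a 16.7 kcal/mol barrier at B3LYP-D3(BJ)/def2-SVP in the gas phase, in electronic energy, above the complex of the two partners. Beside it stands a 19.6 kcal/mol barrier at ωB97M-V/def2-TZVP//B3LYP-D3(BJ)/def2-SVP in the gas phase, in electronic energy, above the complex of the two partners.

How far have the two forming bonds come at the transition state? The two forming bonds have made 30% of their change in bond order at the transition state, on average: by that measure (under 40% early, over 60% late) it is early; where it lies on the way, in per cent of the stretch, is another measure.

The path has a single stage. C3-C6 and O1-C7 are the bonds to look at on the other side of the barrier. Where do they stand there? Once 76% of the stretch of the path in which the bonds change lies behind, the electronic energy at B3LYP-D3(BJ)/def2-SVP in the gas phase has come to 10.0 kcal/mol below the complex of the two partners; C3-C6 measures 1.62 Å (bond order 0.90), O1-C7 measures 1.80 Å (0.75). The path goes on beyond the point at 76% of that stretch: the energy there is still 33.5 kcal/mol above the minimum at the product end of the path. In the calculation, the step has a reaction energy of -43.5 kcal/mol at B3LYP-D3(BJ)/def2-SVP in the gas phase, in electronic energy, between the minima at the two ends of the path.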